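Anybody handed this step sees what the forecaster saw: the two molecules, the product and the bonds that change, with no number from the calculation and nothing on the energy, the lengths or the look of the saddle point. The drawing is `C=C/[CH:3]=[N+:6](\C)[CH2-:5].Br[C:8]#[CH:9]>>C=C[C@@H:3]1[N:6](C)[CH2:5][C:8](Br)=[CH:9]1`. As drawn, from left to right, this step is a 1,3-dipolar cycloaddition of an azomethine ylide to an alkyne. Partner A is `C=C/[CH:3]=[N+:6](/[CH2-:5])C`, which bears C3, C5 and N6, and partner B is `[CH:9]#[C:8]Br`, which bears C8 and C9.

A synthetic chemist reads this drawing from the atoms outward. C3 carries the vinyl group and is double-bonded to N6. N6 carries the methyl group and the formal positive charge. C5 is a bare methylene end with the formal negative charge, bonded to N6 on the other side. In partner B a triple bond joins C8 and C9, with the bromine on C8 and a hydrogen on C9. Two bonds form, C3-C9 and C5-C8. The product has a five-membered ring of N6, C3, C9, C8 and C5. In that ring C3-N6 drops to a single bond, C8 and C9 are joined by a double bond, and the bromine, the vinyl group and the methyl group stay on the atoms that carried them.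

The forecaster reasoned that a dipole of this kind would lie high in energy and sit a small gap away from a simple alkyne. It expected a low barrier and an early transition state with long forming bonds. It reasoned that C5 would sit closer to C8 because that end was open and carried the larger share of the negative charge. The forecaster thought that the vinyl group would spread out the charge at C3 and that C3-C9 would stay longer. It argued that the bromine would make C8 the more electrophilic end of the alkyne and that this would widen the difference between the two bonds. Bromine was expected to trim the barrier, and the vinyl group was expected to push it back up slightly. The forecaster concluded that the barrier would be low, that C5-C8 would be the shorter forming bond and C3-C9 the longer, and that the transition state would be early.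

Now the calculation. It locates a saddle point with a single imaginary frequency of 256i cm-1, and along the path the bonds change in one stage.

How high is the step? For the energies, unless the sentence names something else, read every energy as electronic energy at ωB97M-V/def2-TZVP on geometries from B3LYP-D3(BJ)/def2-SVP in the gas phase and every barrier as measured from the separated molecules. The first figure for the climb is a barrier of 3.6 kcal/mol at ωB97M-V/def2-TZVP//B3LYP-D3(BJ)/def2-SVP in the gas phase, in electronic energy, above the complex of the two partners. The second figure is a barrier of -1.4 kcal/mol at ωB97M-V/def2-TZVP//B3LYP-D3(BJ)/def2-SVP in the gas phase, in electronic energy, above the separated molecules. The blind forecast of 9.0 kcal/mol for the barrier in electronic energy above the separated molecules at ωB97M-V/def2-TZVP//B3LYP-D3(BJ)/def2-SVP in the gas phase came out 10.4 kcal/mol too high. The separated molecules first bind to a complex that lies 5.0 kcal/mol below them; the saddle point lies above that complex and below the separated molecules: hence the minus sign. Past the saddle point lies the product, with a reaction energy of -90.6 kcal/mol at ωB97M-V/def2-TZVP//B3LYP-D3(BJ)/def2-SVP in the gas phase, in electronic energy, between the separate, relaxed molecules of the two sides.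

What does it cost to bring the two partners into position? The electronic distortion energy of partner B at B3LYP-D3(BJ)/def2-SVP in the gas phase, 5.8 kcal/mol, is larger than that of partner A, 2.9 kcal/mol. Set against these costs stands an electronic interaction energy of -12.0 kcal/mol between the two distorted partners at the transition state at B3LYP-D3(BJ)/def2-SVP in the gas phase. On the orbital side, the gap from the HOMO of partner B to the LUMO of partner A at B3LYP-D3(BJ)/def2-SVP, 6.5 eV, is larger than the gap from the HOMO of partner A to the LUMO of partner B at B3LYP-D3(BJ)/def2-SVP, 4.2 eV.

Back to the saddle point itself and the two bonds that close the ring. The optimised structure has a C5-C8 distance of 2.51 Å at the transition state, and the forecast of 2.25 Å for C5-C8 came out 0.26 Å too short. At the vinyl end the distance is a C3-C9 distance of 2.62 Å; the forecast of 2.45 Å for C3-C9 came out 0.17 Å too short. C3-C9 at the transition state, 2.62 Å, is longer than C5-C8, 2.51 Å. For scale, the finished ring has a C3-C9 distance of 1.51 Å at the product end of the path and a C5-C8 distance of 1.50 Å.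

Bond orders come next, and by bond order is meant the Wiberg bond order in the IAO basis, by charge the IAO charge, at B3LYP-D3(BJ)/def2-SVP. The two new bonds show a bond order of 0.18 for C5-C8 at the transition state and a bond order of 0.14 for C3-C9. The bonds of the old framework stand at a bond order of 1.29 for C3-N6, a bond order of 2.67 for C9-C8 and a bond order of 1.36 for N6-C5. Put as progress, C5-C8 has covered 17% of the way to its product bond order, and C3-C9 has covered 13% of the way to its product bond order. C5-C8 and C3-C9 are about equally far along at the transition state. The motion across the saddle point is another matter: C5-C8 makes up 80% of the stretching of the two forming bonds in the imaginary mode, while C3-C9 makes up 20% of the stretching of the two forming bonds in the imaginary mode. On average the two forming bonds stand at 15% of their change in bond order at the transition state. On the look of the transition state, the blind forecast that the transition state would be early holds: this is an early transition state.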